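What is the barrier of the step `C/[C:4](c1ccc([N+](=O)[O-])cc1)=[S+:1]\[O-:8].CC(=O)[C:5]#[CH:9]>>CC(=O)[C:5]1=[CH:9][O:8][S:1][C@@:4]1(C)c1ccc([N+](=O)[O-])cc1`, where does this step stand among its class, and what is to be allowed for on a next step of that class? In `C/[C:4](=[S+:1]\[O-:8])c1ccc([N+](=O)[O-])cc1`, C4 carries a methyl group and a phenyl ring with a nitro group para to C4, and C4 is double-bonded to S1, which bears a formal positive charge. S1 also carries O8, a terminal oxygen with a formal negative charge. In `[CH:9]#[C:5]C(C)=O`, the alkyne carbon C5 carries an acetyl group, and the other alkyne carbon, C9, is terminal and carries one hydrogen. The step drawn here, read from left to right, is a 1,3-dipolar cycloaddition of a sulfine (a thiocarbonyl oxide) to an alkyne.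

Two bonds form. C4-C5 is a new bond that joins the carbon bearing the methyl group and the aryl ring to the alkyne carbon bearing the acetyl group. O8-C9 is a new bond that joins the terminal oxygen to the terminal alkyne carbon. No drawn bond breaks. C4-S1 drops to a single bond, and C5-C9 drops from a triple to a double bond. S1-O8 is drawn single on both sides. At the saddle point the reacting atoms form a ring of five atoms.

The product `CC(=O)[C:5]1=[CH:9][O:8][S:1][C@@:4]1(C)c1ccc([N+](=O)[O-])cc1` is neutral and has a new five-membered ring of S1, O8, C9, C5 and C4. C4 now bears S1, C5, the methyl group and the aryl ring, and C5 keeps the acetyl group on its double bond to C9, which bears O8 and the hydrogen.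

Gas phase, electronic energies, barriers from the separated molecules; the geometries come from B3LYP-D3(BJ)/def2-SVP. The barrier of this step: 16.2 kcal/mol at M06-2X/def2-TZVP; 16.0 kcal/mol at ωB97M-V/def2-TZVP; the move, -0.2 kcal/mol. That move has a median of -0.5 kcal/mol in its class (511 steps computed alike) and runs from -1.1 kcal/mol to +0.2 kcal/mol in eight of ten: this step lies inside that span. The class's median move, -0.5 kcal/mol, is small: what counts on a next step of this class computed alike is the allowance: the barrier at M06-2X/def2-TZVP with the median added came within 0.7 kcal/mol of the barrier at ωB97M-V/def2-TZVP in eight of ten or more of these steps. Tried on this step: 15.7 kcal/mol expected, 16.0 kcal/mol found at ωB97M-V/def2-TZVP: off by 0.3 kcal/mol, inside the allowance.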